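We write the pair on the board, the way the forecaster met it: `n1(C(C)C)c2nc(n[c:1]([Cl:7])c2c(-c2ccc3oc(N)nc3c2)n1)N.C[S-:8]>>n1n(C(C)C)c2nc(N)n[c:1]([S:8]C)c2c1-c1cc2nc(N)oc2cc1.[Cl-:7]`. The forecaster reasoned that the adjacent and the para-like ring nitrogens would activate C1 as an electrophilic site. We can read off the drawing what has to change: C1-S8 forms and C1-Cl7 breaks. The drawing shows an attack of an anion on a halogen-bearing aromatic carbon.

The forecaster pictured one concerted event, with sulfur arriving as chloride departs. The forecaster thought that chloride would be a decent leaving group and that the sulfur anion would be only a moderate nucleophile. The amino group and the fused pyrazole should give electrons to the ring, and the forecaster expected them to raise the barrier. The anion might also sit on acidic hydrogens in the reactant pair, and the forecaster reasoned that part of that stabilisation would be given up on approach to C1. Against this, the charge should spread over the ring nitrogens at the transition state in the gas phase. The forecaster concluded that these opposing effects would fix the height of the barrier. The forecaster expected C1-Cl7 to be stretched from its usual length at the transition state, and it expected C1-S8 to be noticeably longer than its final value.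

Now we turn to the calculation. For the energies, the scale is gas-phase electronic energy, from the complex of the two partners. The source of both energies and geometries is a neural network potential, OrbMol v2.

How high is the climb? The calculation finds a 2.2 kcal/mol barrier. The blind forecast of 13.0 kcal/mol for the barrier proved 10.8 kcal/mol too high. For the step as a whole, we write down a reaction energy that comes to -32.9 kcal/mol from the first minimum to the last, with the products still together as one complex. Only one starting conformer and arrangement of the partners was followed.

Let us look at the saddle point itself, and at the two partners there. Bond orders (Wiberg) and charges are from GFN2-xTB. The methanethiolate has given up electron density at the saddle point, and the substrate has taken up electron density at the saddle point.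

What about the bond that forms? On the product side we have C1-S8 at 1.74 Å at the path's end. The computed saddle point has a C1-S8 bond order of 0.29 in the transition structure and C1-S8 measuring 2.64 Å in the transition structure. The forecast of 2.20 Å for C1-S8 proved 0.44 Å too short.

And the bond that breaks? On the reactant side we have C1-Cl7 of length 1.73 Å in the path's first minimum. The saddle point has a C1-Cl7 bond order of 0.93 at the saddle and C1-Cl7 measuring 1.75 Å at the saddle. The guess of 2.00 Å for C1-Cl7 ended up 0.25 Å too long. The potential was built to copy ωB97M-V/def2-TZVPD. One shift fitted to DFT on related steps lowered the energy of the saddle point by three tenths of a kcal/mol.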